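Start with what sits on the reacting atoms, and read it off the drawing with me: `Cc1cccc([C:7]#[N+:2][S-:4])c1.CS[C:3]#[CH:1]>>CS[c:3]1[s:4][n:2][c:7](-c2cccc(C)c2)[cH:1]1`. The step drawn here, read from left to right, is a 1,3-dipolar cycloaddition of a nitrile sulfide to an alkyne.

What do you see on the left? The nitrile sulfide `Cc1cccc([C:7]#[N+:2][S-:4])c1` offers a chain of three reacting atoms: C7, N2 and S4. C7 carries a phenyl ring, and that ring bears a methyl group meta to C7. N2 stands in the middle of the chain, with a formal positive charge, joined to C7 by a triple bond and to S4 by a single bond. S4 is the other end of the chain, and it carries a formal negative charge and no substituent at all.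

And the partner? The alkyne `[CH:1]#[C:3]SC` brings two reacting atoms, C1 and C3, joined by a triple bond. C1 is the terminal carbon and carries one hydrogen. C3 carries a methylthio group, attached through its own sulfur atom, which is a different sulfur from S4.

Which atoms meet? Follow the labels across the arrow. C7-C1 forms, a new carbon-carbon bond between the carbon bearing the aryl group and the carbon bearing the hydrogen. S4-C3 forms, a new bond from the sulfur end of the chain to the carbon bearing the methylthio group. Two bonds form, and none breaks. What becomes of the two triple bonds? C7-N2 is a triple bond on the left and a ring bond on the right, and the same goes for C1-C3.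

What is new in the product `CS[c:3]1[cH:1][c:7](-c2cccc(C)c2)[n:2][s:4]1`? A five-membered ring of three carbons, one nitrogen and one sulfur, with the aryl group on C7, the hydrogen on C1 and the methylthio group on C3. The formal charges on N2 and S4 are gone. The phenyl ring and the methylthio group change none of their own bonds.

Counted from the separated molecules; in this class two molecules meet at the saddle point; all at B3LYP-D3(BJ)/def2-SVP, geometries and harmonic frequencies too, as ideal gases at 298.15 K and 1 atm each. A Gibbs free energy of activation adds to the electronic barrier the changes in zero-point energy, thermal enthalpy and, times minus the temperature, entropy. In electronic energy 5.5 kcal/mol, in free energy 17.5 kcal/mol: this reaction's correction comes to +12.0 kcal/mol. The entropy term alone comes to +11.8 kcal/mol: at the saddle point two molecules move as one unit, and free motion has turned into vibration. In the 337 reactions counted for this class the median correction is +12.0 kcal/mol, four in five from +10.6 kcal/mol to +13.8 kcal/mol; here it lies inside that range. Adding 12.0 kcal/mol to the electronic barrier of each of these reactions gave the one in free energy to within 1.8 kcal/mol in at least four cases in five: the margin to keep. 5.5 kcal/mol plus 12.0 kcal/mol makes 17.5 kcal/mol; computed: 17.5 kcal/mol; the gap, 0.0 kcal/mol, lies inside the margin.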